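Let us put the two molecules on the board and begin where the forecaster began. Seeing a linear three-atom partner next to a trisubstituted alkene, the forecaster thought of a ring closure through a single transition state, and it reasoned that bending the linear partner should cost a great deal of energy. The forecaster argued that the two methyl groups on the alkene should lift its filled orbital and so help the alkene feed the empty orbital of the three-atom partner. From that it expected a barrier that would be high yet somewhat reduced against that of a plain alkene. For the geometry, the forecaster reasoned that the nitrogen end and the alkene carbon carrying one hydrogen should have the bigger lobes, so that their contact would already be fairly short at the saddle point. The oxygen end was expected to stay further from the dimethylated carbon, since the forecaster judged oxygen to be the weaker electrophilic terminus. The forecaster assumed a moderate release of energy and a high barrier, and it concluded that the transition state should be central.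

Now we name things properly: partner A is `[N-:9]=[N+:7]=[O:2]`, which bears O2, N7 and N9, and partner B is `CC(=O)OC[CH:6]=[C:1](C)C`, which bears C1 and C6. As drawn, O2-C1 forms and N9-C6 forms, so a five-membered ring closes, and the product is `CC(=O)OC[C@H]1N=NOC1(C)C`.

We look at the geometry of the saddle point. On the nitrogen side the optimised structure has an N9-C6 distance of 2.02 Å at the transition state. The forecast of 2.05 Å for N9-C6 was 0.03 Å too long, which counts as a hit. On the oxygen side we find an O2-C1 distance of 2.13 Å. As to that distance, the forecast of 2.35 Å for O2-C1 was 0.22 Å too long.

Next we ask what bending and meeting cost, and for that we need a convention: unless something else is named, an energy here is an electronic energy at B3LYP-D3(BJ)/def2-TZVP on geometries from B3LYP-D3(BJ)/def2-SVP in the gas phase, and a barrier is counted from the separated molecules. Splitting the climb into its parts, the 34.6 kcal/mol of electronic energy to distort partner A, the 12.3 kcal/mol of electronic energy to distort partner B and the electronic interaction energy of -23.5 kcal/mol between them add up to the barrier of 23.4 kcal/mol in electronic energy above the separated molecules at B3LYP-D3(BJ)/def2-SVP in the gas phase. On the orbital side, the gap from the HOMO of partner B to the LUMO of partner A at B3LYP-D3(BJ)/def2-SVP, 6.2 eV, is smaller than the gap from the HOMO of partner A to the LUMO of partner B at B3LYP-D3(BJ)/def2-SVP, 9.5 eV.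

With the triple-zeta energies on the same geometries, the calculation gives a barrier of 27.3 kcal/mol in electronic energy above the separated molecules at B3LYP-D3(BJ)/def2-TZVP//B3LYP-D3(BJ)/def2-SVP in the gas phase. The blind forecast of 27.0 kcal/mol for the barrier in electronic energy above the separated molecules at B3LYP-D3(BJ)/def2-TZVP//B3LYP-D3(BJ)/def2-SVP in the gas phase was 0.3 kcal/mol too low, which counts as a hit.

What remains is the question of where along the path the saddle point lies. One word on the bookkeeping: the bond orders are of Wiberg's kind, in the IAO basis and the charges are IAO charges, at B3LYP-D3(BJ)/def2-SVP. Counting the new bonds, N9-C6 stands at 45% of its change in bond order at the transition state, and O2-C1 stands at 33% of its change in bond order. Across both, the two forming bonds have made 39% of their change in bond order on average. On the position of the saddle point, the blind forecast that the transition state would be central does not hold: the saddle point is early.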